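Let us stand at the board and look at what sits on the reacting atoms: `C/[CH:4]=[CH:8]/[CH:6]=[CH:2]/Cl.Clc1ccccc1[CH:7]=[O:1]>>C[C@H:4]1[CH:8]=[CH:6][C@@H:2](Cl)[O:1][C@@H:7]1c1ccccc1Cl`. In the four-carbon chain C4, C8, C6, C2 we see a methyl group on C4 and a chlorine on C2. The aldehyde carbon C7 bears an aryl ring whose ortho position holds a chlorine, and O1 is the carbonyl oxygen. The step drawn here, read from left to right, is a hetero-Diels-Alder reaction of a diene with a heterodienophile.

We can read the bookkeeping straight off the drawing. Two bonds form, C4-C7 and C2-O1. C7-O1 drops to a single bond, C4-C8 and C6-C2 each drop to a single bond, and C8-C6 rises to a double bond. At the transition state, which is exo, the reacting atoms form a ring of six atoms.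

Now, how high should the climb be? The forecaster reasoned that a plain aldehyde would be a weak partner for a cycloaddition. The forecaster thought that the methyl and chlorine groups would activate the diene only weakly. Without a catalyst, the barrier should stand above that of a carbon-only cycloaddition.

And the energy of the whole step? The forecaster reasoned that trading two pi bonds for two new single bonds would pay. It expected the lost conjugation in the diene and at the aryl carbonyl to cost something. The strong carbonyl pi bond should make the exchange less favourable than in an all-carbon cycloaddition.

We need numbers now, so we fix our terms: unless something else is named, barriers are counted from the separated molecules and given in electronic energy, in the gas phase, at ωB97M-V/def2-TZVP//B3LYP-D3(BJ)/def2-SVP. For this saddle point the calculation finds a 25.8 kcal/mol barrier at ωB97M-V/def2-TZVP//B3LYP-D3(BJ)/def2-SVP in the gas phase, in electronic energy, above the separated molecules. The blind forecast of 28.0 kcal/mol for the barrier in electronic energy above the separated molecules at ωB97M-V/def2-TZVP//B3LYP-D3(BJ)/def2-SVP in the gas phase was 2.2 kcal/mol too high.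

What else can we quote for the same saddle point? We walk through the kinds of energy in turn, beginning from that bare electronic number. Zero-point energy is the vibrational energy that a molecule keeps even at its lowest level. With that term counted we have a 27.6 kcal/mol barrier at ωB97M-V/def2-TZVP//B3LYP-D3(BJ)/def2-SVP in the gas phase, in electronic energy with zero-point energy, above the separated molecules. Enthalpy is our next stop, at a 26.7 kcal/mol barrier at ωB97M-V/def2-TZVP//B3LYP-D3(BJ)/def2-SVP in the gas phase, in enthalpy, above the separated molecules. At B3LYP-D3(BJ)/def2-SVP in the gas phase, enthalpy in place of electronic energy moves the barrier, counted from the separated molecules, by 0.9 kcal/mol: the two values count as about the same. Free energy brings us to a 41.3 kcal/mol barrier at ωB97M-V/def2-TZVP//B3LYP-D3(BJ)/def2-SVP in the gas phase, in free energy (harmonic, 1 atm), above the separated molecules. At B3LYP-D3(BJ)/def2-SVP in the gas phase, free energy (harmonic, 1 atm) in place of electronic energy raises the barrier, counted from the separated molecules, by 15.5 kcal/mol. Handling the low modes after Grimme takes us to a 42.3 kcal/mol barrier at ωB97M-V/def2-TZVP//B3LYP-D3(BJ)/def2-SVP in the gas phase, in free energy (low modes after Grimme, 1 atm), above the separated molecules. Changing the standard state on the harmonic free energy leaves us with a 39.4 kcal/mol barrier at ωB97M-V/def2-TZVP//B3LYP-D3(BJ)/def2-SVP in the gas phase, in free energy (harmonic, 1 M), above the separated molecules. With the low modes handled after Grimme and that same standard state, we stand at a 40.4 kcal/mol barrier at ωB97M-V/def2-TZVP//B3LYP-D3(BJ)/def2-SVP in the gas phase, in free energy (low modes after Grimme, 1 M), above the separated molecules.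

Where does the step lead? The path closes on a -21.3 kcal/mol reaction energy at B3LYP-D3(BJ)/def2-SVP in the gas phase, in electronic energy, between the minima at the two ends of the path. We also write down a -25.4 kcal/mol reaction energy at ωB97M-V/def2-TZVP//B3LYP-D3(BJ)/def2-SVP in the gas phase, in electronic energy, between the minima at the two ends of the path. Finally we note a -29.3 kcal/mol reaction energy at ωB97M-V/def2-TZVP//B3LYP-D3(BJ)/def2-SVP in the gas phase, in electronic energy, between the separate, relaxed molecules of the two sides. The blind forecast of -14.0 kcal/mol for the reaction energy in electronic energy between the separate, relaxed molecules of the two sides at ωB97M-V/def2-TZVP//B3LYP-D3(BJ)/def2-SVP in the gas phase was 15.3 kcal/mol too high.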